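Do the two bonds that hold this carbonyl bridge let go in step? Here is the step: `C[Si](C)(C)[C:1]1=[C:3](Cl)[C@H:5]2CC[C@@H:6]1[C:7]2=[O:2]>>C[Si](C)(C)[C:1]1=[CH:6]CC[CH:5]=[C:3]1Cl.[C-:7]#[O+:2]`. As drawn, from left to right, this step is a cheletropic loss of carbon monoxide from a cyclic ketone to a diene.

Read the reactant. It has a six-membered ring, spanned by a one-carbon carbonyl bridge. C7 carries O2 and is bonded to both bridgehead atoms, C5 and C6. Two bonds break, C5-C7 and C6-C7, and C7 leaves with O2 as carbon monoxide. In the ring, C5-C3 rises to a double bond, C1-C6 rises to a double bond, and C3-C1 drops to a single bond; outside it, C7-O2 rises to a triple bond. Now look at the neighbours. C5 is next to C3, which bears the chlorine. C6 is next to C1, which bears the trimethylsilyl group. Do the two bridgeheads part from C7 alike, or does this difference show at the saddle point?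

Take the starting lengths: the reactant has C5-C7 at 1.55 Å at the reactant end of the path and C6-C7 at 1.54 Å. Now go to the saddle point, where C5-C7 at the transition state, 2.14 Å, is longer than C6-C7, 2.07 Å. A word on terms: bond orders are Wiberg bond orders in the IAO basis and charges are IAO charges, at B3LYP-D3(BJ)/def2-SVP. The bond order of C5-C7 at the transition state, 0.37, and that of C6-C7, 0.41, are about the same.

How far has each bond come? On average the two breaking bonds stand at 57% of their change in bond order at the transition state, and C5-C7 and C6-C7 are about equally far along at the transition state. Where does that place the saddle point on the path? This is a central transition state, and the path runs in one stage.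

What is happening at the departing carbon? The reactant has C7 with a charge of 0.40 e at the reactant end of the path, and the saddle point has C7 with a charge of 0.19 e at the transition state. Its link to oxygen stands at a C7-O2 bond order of 2.23.

Now the energy. The level is ωB97M-V/def2-TZVP//B3LYP-D3(BJ)/def2-SVP in the gas phase, the energies are given in electronic energy and a barrier is counted from the reactant at its lowest located minimum, unless something else is named. How high is the climb? The calculation gives a barrier that comes to 38.3 kcal/mol above the reactant at its lowest located minimum, in electronic energy at ωB97M-V/def2-TZVP//B3LYP-D3(BJ)/def2-SVP in the gas phase. And where does the step end? It ends with a 9.4 kcal/mol reaction energy between the separate, relaxed molecules of the two sides, in electronic energy at ωB97M-V/def2-TZVP//B3LYP-D3(BJ)/def2-SVP in the gas phase.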